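The bonds to make and break can be read straight from the drawn reaction, `C[C:3]#[N+:4][CH2-:5].COC[C:1](C)=[CH2:7]>>COC[C@@:1]1(C)[CH2:5][N:4]=[C:3](C)[CH2:7]1`.

The step drawn here, read from left to right, is a 1,3-dipolar cycloaddition of a nitrile ylide to an alkene.

Two bonds have to be made, C3-C7 and C5-C1, and no bond has to break outright. The nitrile ylide brings a chain of three atoms. C3 carries a methyl group and is triply bonded to N4, which has the formal plus charge. N4 is singly bonded to C5, a methylene carbon with the formal minus charge. The alkene brings two reacting atoms joined by a double bond. C7 is its bare methylene end, while C1 is the substituted end, with a methyl group and a methoxymethyl group on it. As the new bonds form, C7-C1 drops to a single bond.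

New in the product is a five-membered ring of C1, C5, N4, C3 and C7, with both formal charges gone. The triple bond of the ylide is now a carbon-nitrogen double bond in that ring, and C3 bears its methyl group, N4 and C7. C1 is now a quaternary stereocentre, with four carbons attached. C5 and C7 are ring methylene carbons.

One level throughout, B3LYP-D3(BJ)/def2-SVP, geometries and harmonic frequencies included; 298.15 K, ideal gases at 1 atm each; in this class two molecules meet at the saddle point; each barrier is taken from the separated molecules.

Zero-point energy, thermal enthalpy and entropy all change on the way up; the first two changes, and minus the temperature times the third, make the electronic barrier a free energy of activation.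

This step's barrier is 5.0 kcal/mol in electronic energy and 18.0 kcal/mol in free energy: a correction of +13.0 kcal/mol.

The entropy term alone comes to +12.4 kcal/mol: at the saddle point two molecules move as one unit, and free motion has turned into vibration.

The median of the corrections over 250 counted steps of this class is +13.2 kcal/mol; between +12.6 kcal/mol and +13.9 kcal/mol lie four of five; the step told here lies inside that range.

The rule to carry over: electronic barrier plus 13.2 kcal/mol gives the barrier in free energy, within 0.7 kcal/mol for at least four in five counted steps.

5.0 kcal/mol plus 13.2 kcal/mol makes 18.2 kcal/mol; computed: 18.0 kcal/mol; the gap, 0.2 kcal/mol, lies inside the margin.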